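Study notes, one step: `C[C:5](=[CH2:4])/[CH:2]=[CH:7]/C.CC(=O)[C:1]#[CH:6]>>CC(=O)[C:1]1=[CH:6][C@@H:7](C)[CH:2]=[C:5](C)[CH2:4]1`.

On seeing these structures, the forecaster thought of the ketone on the alkyne and reasoned that C6 should be the more electrophilic end. It expected the methyl group on C5 to push electron density toward C4, which should make C4 the more nucleophilic diene end.

Now the drawing itself. C1 bears the ketone, C6 carries a hydrogen, and C7 carries a methyl group. The drawing joins C4 to C1 and C7 to C6, so the two new bonds close a ring of six atoms: C1, C6, C7, C2, C5, C4. In that ring C5-C2 rises to a double bond, C4-C5 and C2-C7 drop to single bonds, and C1-C6 goes from triple to double.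

The forecaster mistakenly judged the C7-C6 pairing to be the electronically matched one; by the polarities above, the matched pairing would be C4-C6. It expected C7-C6 to run ahead at the transition state. It also expected C4-C1 to trail as the longer bond, given its place beside the ketone and the methyl group on C5. The forecaster reasoned that one carbonyl group on an alkyne should give a barrier on a par with that of the matching alkene or somewhat above it. It thought the methyl group on C7 would add cost with scant electronic help. It concluded that the transition state should be early, since the bonds would still be long and the ring unfinished. The forecaster argued that a strongly exothermic step would point the same way.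

As drawn, from left to right, this step is a Diels-Alder reaction with an alkyne as the dienophile.

Turning an acyl group about its bond to the alkyne carbon can give more than one saddle point, and only one of them is given here, so its barrier is not shown to be the lowest; in a check of twelve reactions of ester and ketone alkynes (b3lyp-d3bj with def2-svp, three starts each, one group turned) two or three were found, the next about as high as the lowest on ten.

Now the calculation. Partner A is `[CH2:4]=[C:5](C)/[CH:2]=[CH:7]/C`, which bears C2, C4, C5 and C7, and partner B is `[CH:6]#[C:1]C(C)=O`, which bears C1 and C6. The path runs in one stage, and its saddle point has a single imaginary frequency of 435i cm-1.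

Lengths first. The optimised structure has C4-C1 measuring 2.42 Å at the transition state; the forecast of 2.32 Å for C4-C1 turned out 0.10 Å too short, which counts as a hit. The saddle point also has C7-C6 measuring 2.13 Å; the forecast of 2.18 Å for C7-C6 turned out 0.05 Å too long, which counts as a hit. For scale, the path ends with C4-C1 measuring 1.51 Å at the product end of the path and C7-C6 measuring 1.50 Å.

How far have the bonds come? Here by bond order is meant the Wiberg bond order in the IAO basis, by charge the IAO charge, at B3LYP-D3(BJ)/def2-SVP. The two forming bonds show a C4-C1 bond order of 0.22 at the transition state and a C7-C6 bond order of 0.37. The bonds of the old framework stand at a C5-C2 bond order of 1.30, a C4-C5 bond order of 1.57 and a C2-C7 bond order of 1.48, and the alkyne has a C1-C6 bond order of 2.45. C4-C1 has covered 22% of the way to its product bond order, and C7-C6 has covered 36% of the way to its product bond order. The two forming bonds have made 29% of their change in bond order on average. The blind forecast that the transition state would be early holds: the saddle point is early.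

Next, the electrons. As for the frontier orbitals, the gap from the HOMO of partner A to the LUMO of partner B at B3LYP-D3(BJ)/def2-SVP, 4.3 eV, is smaller than the gap from the HOMO of partner B to the LUMO of partner A at B3LYP-D3(BJ)/def2-SVP, 6.9 eV. Charge moves between the two molecules as well: partner A has given up 0.14 e of charge at the transition state, and partner B has taken up 0.14 e of charge at the transition state.

Finally the energies, where unless something else is named, an energy here is an electronic energy at ωB97M-V/def2-TZVP on geometries from B3LYP-D3(BJ)/def2-SVP in the gas phase and a barrier is counted from the separated molecules. The whole step comes with a -67.8 kcal/mol reaction energy at ωB97M-V/def2-TZVP//B3LYP-D3(BJ)/def2-SVP in the gas phase, in electronic energy, between the separate, relaxed molecules of the two sides. Splitting the climb into its parts, the 16.5 kcal/mol of electronic energy to distort partner A, the 10.4 kcal/mol of electronic energy to distort partner B and the electronic interaction energy of -14.5 kcal/mol between them add up to the barrier of 12.4 kcal/mol in electronic energy above the separated molecules at B3LYP-D3(BJ)/def2-SVP in the gas phase. The climb itself comes out as a barrier of 18.5 kcal/mol at ωB97M-V/def2-TZVP//B3LYP-D3(BJ)/def2-SVP in the gas phase, in electronic energy, above the separated molecules; the blind forecast of 23.0 kcal/mol for the barrier in electronic energy above the separated molecules at ωB97M-V/def2-TZVP//B3LYP-D3(BJ)/def2-SVP in the gas phase turned out 4.5 kcal/mol too high.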